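`[CH:5]#[N+:2][O-:9].COC(=O)[C:8]1=[CH:3]CCCC1=O>>COC(=O)[C@@:8]12C(=O)CCC[C@@H:3]1[CH:5]=[N:2][O:9]2`

`[CH:5]#[N+:2][O-:9].C[C:8]1=[CH:3]CCCC1=O>>C[C@@:8]12C(=O)CCC[C@@H:3]1[CH:5]=[N:2][O:9]2`

The two reactions shown share their class: either one, taken from left to right as drawn, is a 1,3-dipolar cycloaddition of a nitrile oxide to an alkene.

One group separates the two reactions: the methoxycarbonyl member has a methoxycarbonyl group on C8 where the methyl member has a methyl group. On the left-hand side of each stand two molecules. One is the nitrile oxide, shared by both members: a chain of C5, N2 and O9 with a hydrogen on C5, a triple bond C5-N2, a plus charge on N2 and a minus charge on O9. The other is a six-membered ring ketone with a double bond C3-C8, in which C8 is the ring carbon joined to the ketone carbon and C3 carries one hydrogen. On the right-hand side of each stands one molecule with no formal charges: a five-membered ring of C3, C5, N2, O9 and C8, fused to the six-membered ring along C3-C8. The new bonds are C5-C3 and O9-C8. C3-C8 drops to a single bond, and C5-N2, a triple bond on the left, is a double bond on the right. The changed group sits directly on C8 on both sides: on the left on a carbon of the double bond, on the right on a ring-fusion carbon that also bears O9 and the ketone carbon.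

Both reaction energies are defined alike: the difference between the separate, relaxed molecules of the two sides, with the left-hand side subtracted; reactants and products keep their gas-phase structures, and the solvent model is applied to these in a single-point calculation; the four reaction energies are electronic energies, computed at B3LYP-D3(BJ)/def2-SVP; reaction energies are ranked with their signs, the more negative being the lower, and not ranked at 1.0 kcal/mol or less apart.

Taken in the gas phase, the reaction energy is -36.3 kcal/mol in the methoxycarbonyl member's case and -36.9 kcal/mol in the methyl member's; the two differ by 0.6 kcal/mol: too close to call.

In a conductor-like polarizable continuum model of toluene the methoxycarbonyl member shows a reaction energy of -34.9 kcal/mol, the methyl member one of -36.4 kcal/mol; the difference comes to 1.5 kcal/mol, and the lower value belongs to the methyl member.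

Run the methyl member's reaction forwards and the methoxycarbonyl member's backwards, on paper: the energy of that exchange is the methyl member's reaction energy less the methoxycarbonyl member's.

The shifts from the gas phase to the conductor-like model of toluene are +1.4 kcal/mol (the methoxycarbonyl member) and +0.5 kcal/mol (the methyl member); the difference reads -0.6 kcal/mol in the gas phase and -1.5 kcal/mol in the conductor-like model of toluene and so changes by 0.9 kcal/mol.

In this class, where 865 pairs of 961 reactions are counted, by size, reaction energies shift by 0.4 kcal/mol in the median and differences change by 0.3 kcal/mol; eight in ten differences change by no more than 0.7 kcal/mol; a lower member is named in the gas phase in 624 pairs; in the conductor-like model of toluene that member stays lower in 589, gives way in none, and the call is too close in 35; this pair is one of the pairs counted for the class.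

In the case of one more pair from this class, the difference in the conductor-like model of toluene can be put equal to the one in the gas phase, a rule that is off by 0.7 kcal/mol or less eight times out of ten; of the 624 ranked pairs the ranking survives in 589; single reaction energies are shifted more, but less than twice as much: 0.4 kcal/mol against 0.3 kcal/mol in the median; the accuracy of the continuum model is not what these counts test.

Carried over unchanged, this pair's difference would be off by 0.9 kcal/mol, outside the 0.7 kcal/mol allowed; no ranking can be given in the gas phase; in the conductor-like model of toluene the methyl member is the lower.

How often such an estimate holds was counted on some computed cases of the class; for further cases it may hold less often.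

With the geometries unchanged, a better level, ωB97M-V/def2-TZVP, gives gas-phase reaction energies of -44.0 kcal/mol for the methoxycarbonyl member and -44.6 kcal/mol for the methyl member.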